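Which bonds change, and between which atoms, in the ring of reacting atoms of the step `COC[C@@H:2](C)[CH2:5][O:8][CH:4]=[O:6]>>COC[C:2](C)=[CH2:5].[O:8]=[CH:4][OH:6]`? As drawn, from left to right, this step is an ester pyrolysis (syn elimination of an acid from a carboxylic or carbonic ester).

The ring of reacting atoms at the saddle point has six members, and going round it they are C2, C5, O8, C4, O6 and H2. Each of its six sides is a bond that changes.

The reactant `COC[C@@H:2](C)[CH2:5][O:8][CH:4]=[O:6]` is a formate ester whose carbon chain also carries a methoxy group. C5 is the methylene carbon on the ester oxygen O8. C2 is the next carbon along the chain: it bears H2, a methyl group and a methoxymethyl group, and it is the one stereocentre of the molecule. C4 is the formyl carbon, with one hydrogen of its own, a single bond to O8 and a double bond to O6. The methoxy oxygen stands outside the ring, and neither the methyl group nor the methoxymethyl group has a bond that changes.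

One bond forms and two break. The H2-C2 bond breaks and the H2-O6 bond forms, which hands the hydrogen on C2 to the carbonyl oxygen O6 of the same molecule. The C5-O8 bond breaks, which parts the carbon chain from the ester oxygen. The other three sides of the ring change order: C2-C5 rises to a double bond, O8-C4 rises to a double bond, and C4-O6 drops to a single bond.

The products are two molecules: `[CH2:5]=[C:2](C)COC`, an alkene whose C2 bears the methyl and methoxymethyl groups and is no stereocentre now, with C5 as its terminal methylene; and `[O:8]=[CH:4][OH:6]`, formic acid, whose O6 now bears the former H2 and whose O8 is the carbonyl oxygen.

Counted from the reactant at its lowest located minimum; in this class one molecule passes through the saddle point; all at B3LYP-D3(BJ)/def2-SVP, geometries and harmonic frequencies too, as an ideal gas at 298.15 K and 1 atm. A Gibbs free energy of activation adds to the electronic barrier the changes in zero-point energy, thermal enthalpy and, times minus the temperature, entropy. A correction of -5.8 kcal/mol leads from 50.4 kcal/mol in electronic energy to 44.6 kcal/mol in free energy. By itself the entropy term is -0.9 kcal/mol: on one molecule's way to the saddle point, translation and nearly all rotation stay as they were. 208 reactions counted for the class: a median correction of -4.8 kcal/mol, four in five between -5.8 kcal/mol and -3.8 kcal/mol; here it lies at the lower end of that range. What to try on a further reaction of the class: take off 4.8 kcal/mol, allow a margin of 1.0 kcal/mol; at least four cases in five stayed inside that. What the median correction gives here, 45.6 kcal/mol, misses the computed 44.6 kcal/mol by 1.0 kcal/mol: inside the margin.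

How often such an estimate holds was counted on some computed cases of the class; for further cases it may hold less often.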